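`[N-:7]=[N+:9]=[O:2].CCCC[C:4]#[CH:3]`

A butyl chain sits on C4 and a single hydrogen on C3 in `[N-:7]=[N+:9]=[O:2].CCCC[C:4]#[CH:3]>>CCCC[c:4]1[n:7][n:9][o:2][cH:3]1`.

As drawn, from left to right, this step is a 1,3-dipolar cycloaddition of nitrous oxide to an alkyne.

What does each molecule bring to the step? Nitrous oxide is a chain of three atoms: O2 at one end, N9 in the middle with a formal positive charge, and N7 at the other end with a formal negative charge. The other molecule is a terminal alkyne with C3-C4 as its triple bond.

Which atoms become joined? Two bonds form: O2-C3 links the oxygen end to the carbon that bears hydrogen, and N7-C4 links the nitrogen end to the carbon that bears the butyl chain.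

Which ring results? The product is a five-membered ring of C4, N7, N9, O2 and C3 with no formal charges drawn, and C3-C4 is a ring bond there, no longer triple.

The barriers told here are electronic energies, all at B3LYP-D3(BJ)/def2-SVP; a solvent model enters by single points alone, on the geometries optimised in the gas phase; a barrier is counted from the separated molecules.

From a conductor-like polarizable continuum model of acetonitrile to the SMD (solvation model based on density) continuum model of acetonitrile this step's barrier goes from 25.2 kcal/mol to 24.1 kcal/mol, a shift of -1.1 kcal/mol with the change of model.

Taking the 99 counted steps of the class together, the median shift of the barrier is -1.1 kcal/mol; eight of ten lie between -1.2 kcal/mol and -0.7 kcal/mol; this step is one of the counted; it lies within that span.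

Turning to a further step of this class, its barrier in the conductor-like model of acetonitrile less 1.1 kcal/mol stands for the one in the SMD model of acetonitrile, the margin being 0.4 kcal/mol, the farthest that the span runs from its median; such a margin leaves each model's own error aside.

Put to this step, the rule gives 25.2 kcal/mol less 1.1 kcal/mol, or 24.1 kcal/mol: to the tenth the barrier computed in the SMD model of acetonitrile; had nothing been taken off, 1.1 kcal/mol would lie between the two.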